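Bonds to settle in `C#[C:3]/[C:4](N)=[C:1](/C)[C:7](C)=O>>C#[C:3][C:7](C)=O.C[C:1]#[C:4]N`: C7-C3 has to form, C7-C1 and C4-C3 have to break, and C4-C1, drawn double in the reactant, is a triple bond on the product side. Its class: steps of two public data sets, computed anew, in which bonds between the same elements form, break and change their order in the same pattern.

The reactant `C#[C:3]/[C:4](N)=[C:1](/C)[C:7](C)=O` is one open-chain molecule, and its centre is the double bond between C4 and C1. C4 carries an amino group and, through C3, an ethynyl group. C3 is the inner carbon of that terminal alkyne: it has a triple bond to the end carbon and a single bond to C4. C1 carries a methyl group and, through C7, an acetyl group. C7 is the carbonyl carbon, bonded to the oxygen, to a methyl group and to C1. As drawn, C3 and C7 stand on the same side of the double bond, and the methyl group on C1 stands across from C3. Read along the chain, the four labelled carbons run C3, C4, C1, C7, and the two ends of that chain are the atoms that have to be joined. All of the bond changes belong to one step, and at the saddle point the reacting atoms form a ring of four atoms.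

One molecule goes in and two come out. In the alkynyl ketone `C#[C:3][C:7](C)=O` the carbonyl carbon C7 now bears the ethynyl group directly, through the new bond to C3. In `C[C:1]#[C:4]N` the new triple bond joins C4, which bears the amino group, to C1, which bears the methyl group.

Barriers from the minimum at the reactant end of the path, in electronic energy, in the gas phase, on geometries optimised at B3LYP-D3(BJ)/def2-SVP. This step's barrier reads 92.3 kcal/mol at B3LYP/def2-SVP and 92.6 kcal/mol at B3LYP-D3(BJ)/def2-SVP, a move by +0.3 kcal/mol. In its class, 64 steps computed alike, the same change comes to -0.1 kcal/mol in the median and to between -0.8 kcal/mol and +0.5 kcal/mol in eight of ten: this step lies inside that span. The class's median move, -0.1 kcal/mol, is small: what counts on a next step of this class computed alike is the allowance: the barrier at B3LYP/def2-SVP with the median added came within 0.7 kcal/mol of the barrier at B3LYP-D3(BJ)/def2-SVP in eight of ten or more of these steps. This step's own sum, 92.2 kcal/mol, misses its barrier at B3LYP-D3(BJ)/def2-SVP by 0.4 kcal/mol: within the allowance; with nothing added the two barriers lie 0.3 kcal/mol apart; this step is one of the 64 steps counted.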